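`C[C:7](C)=[CH:5]Br.C[C:9](=[O:1])[O:4][OH:2]>>C[C:7]1(C)[C@@H:5](Br)[O:2]1.C[C:9]([OH:1])=[O:4]`

`C[C:7](C)=[CH:5]C1CC1.C[C:9](=[O:1])[O:4][OH:2]>>C[C:7]1(C)[C@@H:5](C2CC2)[O:2]1.C[C:9]([OH:1])=[O:4]`

Read from left to right, both reactions drawn here are of one class: each is an epoxidation of an alkene by a peracid (the Prilezhaev reaction).

The single change between the two structures is the group on C5: a bromine atom in the bromo member, a cyclopropyl ring in the cyclopropyl member, attached there through one of its ring carbons. This group sits directly on a reacting atom: C5 is one end of the alkene double bond. Otherwise the alkenes are the same: C5 also carries one hydrogen, and C7, the other end of the double bond, carries two methyl groups. The other reactant in both members is peracetic acid, in which C9 bears a methyl group, the carbonyl oxygen O1 and the oxygen O4; O4 is bonded to O2, and O2 to the hydrogen H2. The bond changes are the same in both reactions. C7-O2 and C5-O2 form, so a three-membered ring of C7, C5 and O2 closes, and C7-C5 drops to a single bond. O2-O4 and O2-H2 break, and H2-O1 forms. C9-O1 drops to a single bond, and O4-C9 rises to a double bond. The products are an epoxide bearing the varied group on C5, and acetic acid, with O1 as its hydroxyl oxygen and O4 as its carbonyl oxygen.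

Every barrier below is an electronic energy at B3LYP-D3(BJ)/def2-SVP; the energies in both media rest on the geometries optimised in the gas phase; the two barriers have the same kind of zero: the separated molecules; at 1.0 kcal/mol or less a gap counts as too close to call. For the bromo member the barrier in the gas phase is 12.8 kcal/mol, for the cyclopropyl member it is 7.7 kcal/mol, a gap of 5.1 kcal/mol with the cyclopropyl member as the lower. The bromo member's barrier stands at 12.1 kcal/mol and the cyclopropyl member's at 6.5 kcal/mol in a conductor-like polarizable continuum model of toluene, a gap of 5.6 kcal/mol with the cyclopropyl member as the lower. Set against the gas phase, the conductor-like model of toluene moves the bromo member's barrier by -0.7 kcal/mol and the cyclopropyl member's by -1.2 kcal/mol; the gap between the two, counted as the cyclopropyl member's barrier less the bromo member's, changes from -5.1 kcal/mol to -5.6 kcal/mol, by 0.5 kcal/mol. For the 549 pairs counted in this class, which 402 reactions make up, a single barrier moves by a median of 0.8 kcal/mol, the gap of a pair by a median of 0.3 kcal/mol, signs left aside; eight of ten gaps stay within 0.7 kcal/mol; where the gap is called in the gas phase, in 388 pairs, the order holds in the conductor-like model of toluene in 357, turns in none and is too close to call in 31; this pair is among those counted. For a further pair of this class, what the gap is in the gas phase serves as the estimate in the conductor-like model of toluene, and eight of ten stay within 0.7 kcal/mol of that; against a gap's 0.3 kcal/mol, a barrier's own median move is 0.8 kcal/mol: twice as much or more; how true the continuum model is lies outside these numbers. This pair's gap moves by 0.5 kcal/mol, within the allowance of 0.7 kcal/mol; and the order stands: the lower barrier is the cyclopropyl member's in the gas phase and in the conductor-like model of toluene.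

How often such an estimate holds was counted on some computed cases of the class; for further cases it may hold less often.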